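Question: how does `NOC(=O)CCC=O` release ethene and give `NOC(=O)C=O` in a single step, and where along the path does each bond change?

Start from the drawn structures, using the labelled form `NO[C:1](=O)[CH2:9][CH2:7][CH:4]=O`. C1 is the carbonyl carbon of the ester group. It carries a doubly bonded oxygen and a singly bonded oxygen, and that second oxygen holds an amino group. C4 is the carbon of the aldehyde group at the other end of the chain, with its own doubly bonded oxygen and one hydrogen. Between them lie two methylene carbons: C9 is attached to C1, and C7 is attached to C4. The chain therefore runs C1, C9, C7, C4.

In the products, `[CH2:7]=[CH2:9]` holds C7 and C9 alone, and `NO[C:1](=O)[CH:4]=O` has the two carbonyl carbons joined directly. Reading one side against the other gives the list of changes. C9-C1 breaks. C7-C4 breaks. C1-C4 forms. C9-C7 rises to a double bond. The reacting atoms form a ring of four atoms at the transition state.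

Three things are open. How high is the barrier? Where on the path does the transition state lie? Do the two breaking bonds change together, or one after the other?

Two conventions come before any number. For the energies, energies are given in electronic energy at B3LYP-D3(BJ)/def2-SVP in the gas phase, unless something else is named, and a barrier is counted from the minimum at the reactant end of the path. For the bonds, the bond orders are of Wiberg's kind, in the IAO basis.

Now follow the path from the reactant end. The thing to look at near the start of the stretch is the distance between the two carbonyl carbons, set beside the two bonds that hold the methylene pair. In the calculation, 4% into the stretch of the path in which the bonds change, the electronic energy at B3LYP-D3(BJ)/def2-SVP in the gas phase stands at 37.1 kcal/mol above the minimum at the reactant end of the path; C1-C4 is 2.31 Å long (bond order 0.05), C9-C1 is 1.72 Å long (0.87), C7-C4 is 1.51 Å long (0.97).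

Where is the top? On this path the transition state lies at 53% of the stretch of the path in which the bonds change. The height of that point is a barrier in electronic energy above the minimum at the reactant end of the path at B3LYP-D3(BJ)/def2-SVP in the gas phase that comes to 90.2 kcal/mol. A single-point energy on the same geometries yields a barrier in electronic energy above the minimum at the reactant end of the path at ωB97M-V/def2-TZVP//B3LYP-D3(BJ)/def2-SVP in the gas phase that comes to 92.2 kcal/mol.

Beyond the top, look at the same three distances again, now asking what still ties the ethene carbons to the carbonyl carbons. Near the product end, 96% into the stretch of the path in which the bonds change, the electronic energy at B3LYP-D3(BJ)/def2-SVP in the gas phase stands at 53.0 kcal/mol above the minimum at the reactant end of the path; C1-C4 is 1.56 Å long (bond order 0.87), C9-C1 is 2.48 Å long (0.04), C7-C4 is 2.29 Å long (0.11).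

What remains is the sequence of the two breaking bonds. On this the computed bond orders are clear: along the path C9-C1 changes before C7-C4.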